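We write the step on the board as `C1[C@H]([C@@:1]([O:9][C:6](=[O:7])C)([C@@H:5](C(C=1)=O)O)C(OCc1cc(O)ccc1O[C@H]1[C@@H]([C@@H](O)[C@@H]([C@H](O1)CO)O)OC(=O)c1ccccc1)=O)O>>[C:6](=[O:9])([OH:7])C.O([C@H]1[C@H](OC(c2ccccc2)=O)[C@@H](O)[C@H](O)[C@@H](CO)O1)c1c(cc(cc1)O)COC([C:1]1[C@H](O)C=CC(=O)[C:5]=1O)=O`. C1 carries the acetate oxygen O9 and an ester group, and its ring neighbours are C5 and a carbon bearing a hydroxyl group. C5 carries H5 and a hydroxyl group, and its other ring neighbour is the ketone carbon. The carbonyl oxygen O7 stands on C6, which also bears O9.

The reaction is a loss of acetic acid from an acetate.

Reading across the arrow, O7-H5 forms, O9-C1 breaks and C5-H5 breaks. C6-O7 becomes a single bond, C6-O9 becomes a double bond and C1-C5 turns into a double bond.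

What should we make of the groups? The forecaster reasoned that tertiary C1 would help because the carbon losing the acetate should carry positive charge. The forecaster judged that the ester group would disfavour that charge. It reasoned that the neighbouring hydroxyl-bearing carbon would add a further inductive penalty. The main compensation was expected from C5. The forecaster thought H5 would be unusually acidic next to the ring ketone and on a hydroxyl-bearing carbon. The forecaster expected the transition state to shift from carbocation-like toward enolate-like character. It reasoned that the new double bond would be conjugated with the ketone and the ester group and would lower the barrier further. The forecaster concluded that a good carbon acid and a carbonyl acceptor gaining charge would put the proton slightly past the midpoint.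

Now we need lengths. Two of them anchor our comparison: C5-H5 measuring 1.09 Å at the reactant end and O9-C1 measuring 1.44 Å at the start of the path. On the other side of the arrow, acetic acid has an O7-H5 separation of 0.99 Å at the product end of the path. The saddle point shows 1.31 Å for O7-H5 and 1.91 Å for O9-C1 and 1.31 Å for C5-H5 at the saddle point.

The forecast of 1.27 Å for O7-H5 proved 0.04 Å too short. As for the carbon side, the guess of 1.34 Å for C5-H5 turned out 0.03 Å too long.

GFN2-xTB yielded the bond orders, of Wiberg's kind. Around H5 we find a bond order of 0.36 for O7-H5 in the transition state and a bond order of 0.42 for C5-H5. On C6 we see a bond order of 1.46 for C6-O7 beside a bond order of 1.41 for C6-O9. On C1 we have a bond order of 0.41 for O9-C1 and a bond order of 1.19 for C1-C5.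

How high is the climb?

The source of coordinates and energies is a neural network potential, OrbMol v2. The potential mimics ωB97M-V in def2-TZVPD. The electronic energies were corrected by a small network trained on like steps at the potential's target DFT level. Counting starts at the reactant-side minimum, in gas-phase electronic energy.

For this step the calculation returns a 37.2 kcal/mol barrier. The blind forecast of 38.0 kcal/mol for the barrier proved 0.8 kcal/mol too high. A single starting conformer lies behind the barrier.

And where does the step come out? We arrive at an energy of reaction of -18.2 kcal/mol from start to end of the path, where the products stay together as one complex. The electronic energies include no zero-point energy, and a hydrogen moves in this step. A hydrogen bond that is not drawn joins the former H5 to a carbonyl oxygen at the end. Not drawn is a hydrogen bond at all three points, from a hydroxyl hydrogen to O9.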